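In `C[C:3](/[CH:5]=[N:7]/c1ccc(-c2ncco2)cc1)=[N+:2]=[N-:6]>>C[c:3]1[cH:5][n:7](-c2ccc(-c3ncco3)cc2)[n:6][n:2]1`, a methyl group sits on C3 and an aryl group on N7, and C5, bonded to both of these atoms, bears one hydrogen. The step drawn here, read from left to right, is a ring closure of an alpha-diazoimine to a 1,2,3-triazole. The reactant is an open chain of five atoms, N6, N2, C3, C5 and N7, with its two ends unbonded to each other. C3 is the diazo carbon: it carries the methyl group, is doubly bonded to N2 and is singly bonded to C5. N2 is doubly bonded to the terminal N6, and the drawing places a formal positive charge on N2 and a formal negative charge on N6. C5 is the imine carbon, doubly bonded to N7. The substituent on the imine nitrogen N7 is a para-disubstituted benzene ring: one ring position is bonded to N7, and the opposite position carries an oxazole ring, joined through the oxazole carbon that stands between its oxygen and its nitrogen. The methyl group, the benzene ring and the oxazole ring lie outside the reacting chain, and their bonds stay as drawn on both sides of the arrow. One bond forms in this step: N7-N6, between the two ends of the chain. C5-C3 rises to a double bond, and N7-C5 and C3-N2 each drop to a single bond. The new bond closes a five-membered ring, the triazole of the product, in which C3 bears the methyl group, C5 its hydrogen and N7 the aryl group; N2 and N6 are bare ring nitrogens, and the product is drawn neutral. Counted from the minimum at the reactant end of the path: electronic energies, gas phase, geometries from B3LYP-D3(BJ)/def2-SVP throughout. This step's barrier reads 6.7 kcal/mol at B3LYP-D3(BJ)/def2-SVP and 8.9 kcal/mol at ωB97M-V/def2-TZVP, a move by +2.2 kcal/mol. For that change the class's median is +2.3 kcal/mol over 31 steps computed alike; eight of ten lie between +2.1 kcal/mol and +2.3 kcal/mol; this step lies inside that span. The barrier at B3LYP-D3(BJ)/def2-SVP with the class's median added came within 0.2 kcal/mol of the barrier at ωB97M-V/def2-TZVP in eight of ten or more of these steps: allow for as much on a next step of the class. For this step the sum is 9.0 kcal/mol and the barrier at ωB97M-V/def2-TZVP 8.9 kcal/mol: 0.1 kcal/mol apart, within the allowance; taken as it is, the barrier at B3LYP-D3(BJ)/def2-SVP misses that at ωB97M-V/def2-TZVP by 2.2 kcal/mol; this step is itself among the 31 steps counted.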